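What barrier does the step `C[CH:8]=[N+:2]=[N-:3].Brc1ccc(C[C:7]#[CH:1])cc1>>C[C@H:8]1[N:2]=[N:3][C:7](Cc2ccc(Br)cc2)=[CH:1]1` face, and what does its transition state look like?

The forecaster could see the structures, the bonds that change, the level and the medium, but it could see no number of the calculation. The step drawn here, read from left to right, is a 1,3-dipolar cycloaddition of a diazo compound to an alkyne. Partner A is `C[CH:8]=[N+:2]=[N-:3]`, which bears N2, N3 and C8, and partner B is `[CH:1]#[C:7]Cc1ccc(Br)cc1`, which bears C1 and C7. The drawing shows C8 joined to N2 and N2 joined to N3 in the diazo unit, while C1 and C7 are joined by the triple bond of the alkyne. C8 carries a methyl group and one hydrogen. C1 carries a hydrogen, and C7 carries a methylene linked to a bromophenyl ring. Two bonds form, C8-C1 and N3-C7. The product holds a ring of five atoms, with N2 and N3 joined by a double bond.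

The forecaster reasoned that the methyl group on C8 would make the dipole electron-rich and nucleophilic at carbon. It thought that the alkyne would be unactivated, with the bromophenyl ring insulated by a methylene. The forecaster concluded that the carbon end of the dipole would attack the terminal carbon C1. It expected C8-C1 to be the shorter of the two forming distances at the saddle point, and it expected N3-C7 to stay longer. The forecaster judged that the frontier-orbital match would be only fair, and it inferred the height of its barrier from that match. It expected an early transition state, with both forming bonds far from their final lengths and the alkyne only starting to bend.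

In the calculation, the path has a single stage. For the height of the climb, unless the sentence names something else, read every energy as electronic energy at ωB97M-V/def2-TZVP on geometries from B3LYP-D3(BJ)/def2-SVP in the gas phase and every barrier as measured from the complex of the two partners. With the saddle point and the minima on both sides kept as optimised at B3LYP-D3(BJ)/def2-SVP, the barrier in electronic energy above the complex of the two partners in the gas phase comes to 14.9 kcal/mol at B3LYP-D3(BJ)/def2-SVP, 15.8 kcal/mol at B3LYP-D3(BJ)/def2-TZVP, 13.8 kcal/mol at PBE0-D3(BJ)/def2-SVP, 17.4 kcal/mol at ωB97X-D/def2-SVP and 17.0 kcal/mol at ωB97M-V/def2-TZVP. The blind forecast of 15.0 kcal/mol for the barrier in electronic energy above the complex of the two partners at ωB97M-V/def2-TZVP//B3LYP-D3(BJ)/def2-SVP in the gas phase came out 2.0 kcal/mol too low, which counts as a hit. The step closes with a -57.5 kcal/mol reaction energy in electronic energy between the minima at the two ends of the path at ωB97M-V/def2-TZVP//B3LYP-D3(BJ)/def2-SVP in the gas phase.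

The frontier levels of the two molecules come next. Partner A has the HOMO of partner A at -5.7 eV at B3LYP-D3(BJ)/def2-SVP and the LUMO of partner A at -1.2 eV at B3LYP-D3(BJ)/def2-SVP. Partner B has the HOMO of partner B at -6.6 eV at B3LYP-D3(BJ)/def2-SVP and the LUMO of partner B at -0.7 eV at B3LYP-D3(BJ)/def2-SVP. Across the two molecules, the gap from the HOMO of partner B to the LUMO of partner A at B3LYP-D3(BJ)/def2-SVP, 5.4 eV, is larger than the gap from the HOMO of partner A to the LUMO of partner B at B3LYP-D3(BJ)/def2-SVP, 5.0 eV.

Reaching the geometry of the saddle point has its price: the electronic distortion energy of partner A at B3LYP-D3(BJ)/def2-SVP in the gas phase, 15.3 kcal/mol, is larger than that of partner B, 8.3 kcal/mol. Against this stands an electronic interaction energy of -12.8 kcal/mol between the two distorted partners at the transition state at B3LYP-D3(BJ)/def2-SVP in the gas phase.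

For the structure of the saddle point itself, bond orders are Wiberg bond orders in the IAO basis and charges are IAO charges, at B3LYP-D3(BJ)/def2-SVP. Charge passes between the molecules there: partner A has given up 0.11 e of charge at the transition state, and partner B has taken up 0.11 e of charge at the transition state.

The optimised saddle point has a C8-C1 distance of 2.23 Å at the transition state. The forecast of 2.22 Å for C8-C1 came out 0.01 Å too short, which counts as a hit. On the nitrogen side, the same structure has an N3-C7 distance of 2.39 Å. The forecast of 2.52 Å for N3-C7 came out 0.13 Å too long, which counts as a hit. The closed ring has a C8-C1 distance of 1.49 Å at the product end of the path and an N3-C7 distance of 1.44 Å.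

In terms of bond orders, the saddle point shows a C8-C1 bond order of 0.30 at the transition state and an N3-C7 bond order of 0.22. The bonds of the ring skeleton that were present in the two molecules stand at a C8-N2 bond order of 1.31, a C1-C7 bond order of 2.57 and an N2-N3 bond order of 2.29. How far have the forming bonds come? C8-C1 stands at 30% of its change in bond order, and N3-C7 stands at 21% of its change in bond order. The two forming bonds have made 25% of their change in bond order on average, with a synchronicity of 0.82 at the transition state. As to where the saddle point sits on the path, the blind forecast that the transition state would be early holds: the transition state is early.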